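What happens, bond by bond and in energy, in the step `O=C(C(F)(F)F)/[CH:8]=[S+:4]/[O-:1].COC(=O)CC[C:3]#[CH:2]>>COC(=O)CC[C:3]1=[CH:2][C@@H:8](C(=O)C(F)(F)F)[S:4][O:1]1`?

On the left, C8 bears one hydrogen and a carbonyl group that carries a trifluoromethyl group, and C8 is double-bonded to S4. S4 carries the formal positive charge, and O1, bonded to S4, carries the formal negative charge. In the alkyne, C2 is the terminal carbon with its hydrogen, and C3 bears a chain of two methylene groups that ends in the methyl ester group. The step drawn here, read from left to right, is a 1,3-dipolar cycloaddition of a sulfine (a thiocarbonyl oxide) to an alkyne. This sulfine has two forms, and this step starts from the one with the larger group on carbon across from the oxygen; its barrier and reaction energy count from that form alone. Partner A is `O=C(/[CH:8]=[S+:4]/[O-:1])C(F)(F)F`, which bears O1, S4 and C8, and partner B is `[CH:2]#[C:3]CCC(=O)OC`, which bears C2 and C3.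

Two bonds form: C8-C2 and O1-C3. C8-S4 drops to a single bond, and C2-C3 goes from triple to double. The product as drawn holds a ring of five atoms. How far have the new bonds come at the saddle point, and where does it lie between the two ends?

At the saddle point the reacting atoms form a ring of five atoms, and the shape is s-cis: the oxygen of the carbonyl group on C8 stands on the same side of its bond to C8 as the double bond C8-S4. The optimised structure has lengths of 2.14 Å for C8-C2 and 2.22 Å for O1-C3 at the transition state. The closed ring has a C8-C2 distance of 1.52 Å at the product end of the path and an O1-C3 distance of 1.36 Å. The bond orders are of Wiberg's kind, in the IAO basis and the charges are IAO charges, at B3LYP-D3(BJ)/def2-SVP. In these terms, C8-C2 has covered 37% of the way to its product bond order at the transition state, and O1-C3 has covered 25% of the way to its product bond order. Of the two bonds drawn multiple on the left, the saddle point has a C8-S4 bond order of 1.26 and a C2-C3 bond order of 2.44. The saddle point is early, and along the path the bonds change in one stage.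

Which partner gives electrons to the other? In the calculation, partner B has given up 0.13 e of charge at the transition state. On the orbital side, the gap from the HOMO of partner A to the LUMO of partner B at B3LYP-D3(BJ)/def2-SVP, 8.2 eV, is larger than the gap from the HOMO of partner B to the LUMO of partner A at B3LYP-D3(BJ)/def2-SVP, 3.3 eV.

How high is the barrier? What follows is electronic energy at ωB97M-V/def2-TZVP on geometries from B3LYP-D3(BJ)/def2-SVP in the gas phase, with each barrier counted from the complex of the two partners, wherever nothing else is named. The calculation gives the step a barrier that comes to 26.4 kcal/mol above the complex of the two partners, in electronic energy at ωB97M-V/def2-TZVP//B3LYP-D3(BJ)/def2-SVP in the gas phase.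

What does it cost to bend each partner into shape, and what comes back from their contact? The 13.6 kcal/mol of electronic energy to distort partner A, the 12.9 kcal/mol of electronic energy to distort partner B and the electronic interaction energy of -19.2 kcal/mol between them add up to the barrier of 7.3 kcal/mol in electronic energy above the separated molecules at B3LYP-D3(BJ)/def2-SVP in the gas phase.

Where does the step end? The computed path closes with a reaction energy that comes to -48.7 kcal/mol between the minima at the two ends of the path, in electronic energy at ωB97M-V/def2-TZVP//B3LYP-D3(BJ)/def2-SVP in the gas phase.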